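The bond to be made in `CCC[C:1]([CH:5]=[CH2:8])=[N+:9]=[N-:4]>>CCC[C:1]1=[CH:5][CH2:8][N:4]=[N:9]1` is C8-N4, and no bond has to be broken outright. The step drawn here, read from left to right, is a 1,5-electrocyclisation of a vinyldiazo compound to a 3H-pyrazole. The reactant `[CH2:8]=[CH:5][C:1](CCC)=[N+:9]=[N-:4]` is an open chain branched at C1, a carbon that bears no hydrogen. C1 carries three substituents: a propyl chain, the vinyl group made of C5 and C8, and the diazo group made of N9 and N4. Its bond to C5 is drawn single and its bond to N9 is drawn double. C5 bears one hydrogen, and C8 is a methylene end with two hydrogens, joined to C5 by a double bond. In the diazo group, N9 is the inner nitrogen and carries the formal positive charge. N4 is the outer nitrogen, carries the formal negative charge and has N9 as its sole neighbour. The molecule as a whole is neutral. C8 and N4 are the two ends of a row of five atoms, C8, C5, C1, N9 and N4, and the propyl chain branches off the middle one, C1. That chain holds none of the changing bonds. C8-N4 joins the two ends and closes a ring. C8-C5 and C1-N9 each drop to a single bond, and C5-C1 rises to a double bond. N9-N4 is drawn as a double bond on both sides of the arrow. The product `CCC[C:1]1=[CH:5][CH2:8][N:4]=[N:9]1` is a neutral five-membered ring of C1, C5, C8, N4 and N9 with no formal charges: C8 keeps its two hydrogens and now bears N4 as a neighbour, and C1 keeps the propyl chain. B3LYP-D3(BJ)/def2-SVP, gas phase, for energies, geometries and harmonic frequencies alike; in this class one molecule passes through the saddle point, and both barriers count from the reactant at its lowest located minimum. The energy that vibrations keep at absolute zero, the zero-point energy, differs between starting point and saddle point: that difference is added. 25.2 kcal/mol in electronic energy, 24.2 kcal/mol with zero-point energy: a correction of -1.0 kcal/mol. Four in five of 57 counted reactions of the class show a correction from -1.2 kcal/mol to -0.8 kcal/mol, median -1.0 kcal/mol. A margin of 0.2 kcal/mol around the electronic barrier less 1.0 kcal/mol took in at least four in five of these reactions: keep it for a further reaction. For this reaction the median correction gives 24.2 kcal/mol, the computed barrier 24.2 kcal/mol: a gap of 0.0 kcal/mol, inside the margin.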